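Exam question: for the step `C(=O)(c1c2ccccc2c(n(C(C)C)n1)=O)NN/[C:8](c1ccc(Br)cc1)=[CH:6]/[CH2:9].[CH:4](=[CH2:2])C#N>>[C:8](=[CH:6]\[CH2:9][CH2:2][CH:4]C#N)(/NNC(=O)c1c2ccccc2c(n(n1)C(C)C)=O)c1ccc(Br)cc1`, which bonds change, what does the transition state look like, and how high does the barrier lie?

One bond has to form: C9-C2, between the methylene end C9 of the substrate, the radical centre as drawn, and the unsubstituted alkene carbon C2 of the acrylonitrile. No bond breaks as drawn. C2-C4 becomes single, and the radical centre of the product is C4, which carries the cyano group. The change drawn is an addition of a carbon radical to an alkene that carries an acceptor group.

Next to C9 stands C6, which is double-bonded to C8, and C8 bears a bromophenyl ring and a nitrogen of the hydrazide unit. C8-C6 is drawn double and C6-C9 single on both sides of the arrow. Do their lengths stay put, then, or does the new bond at C9 reach into this chain?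

In the substrate, the chain has C6-C9 of length 1.37 Å in the path's first minimum beside C8-C6 measuring 1.41 Å in the path's first minimum. The alkene of the acrylonitrile has C2-C4 at 1.33 Å at the reactant end of the path.

How far apart are the two reacting carbons at the saddle point, and what has become of the neighbouring bonds? The optimised saddle point shows C9-C2 of length 2.15 Å in the transition state, with a C2-C4 distance of 1.37 Å in the transition structure in the acrylonitrile part. In the substrate part, the same structure shows a C6-C9 length of 1.41 Å at the saddle point and C8-C6 at 1.37 Å in the transition structure.

And the product? Its new bond appears as C9-C2 at 1.55 Å in the path's last minimum, next to C2-C4 at 1.49 Å at the product end. The chain on the substrate side has C6-C9 measuring 1.50 Å at the product end of the path and C8-C6 at 1.34 Å at the product end.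

What remains is the energy of the step. For this, the measure is gas-phase electronic energy, from the two partners' complex, unless said otherwise. OrbMol v2 (a neural network potential) yielded both geometries and energies. The addition of C9 to C2 has a barrier of 11.5 kcal/mol. The step as a whole comes out with a -10.7 kcal/mol reaction energy, from the first minimum to the last. The barrier comes from one initial conformer. The potential stands in for ωB97M-V with def2-TZVPD.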